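Bonds to make and bonds to break: you find them by reading this reaction from left to right, `C[C:1](=[O:9])[C@H:4](c1ccco1)[SiH:8](C)C>>C/[C:1]([O:9][SiH:8](C)C)=[CH:4]/c1ccco1`. The step drawn here, read from left to right, is a 1,3-shift of a silyl group from carbon to oxygen.

What do you have on the left? A ketone. C1 is its carbonyl carbon, with a double bond to O9, a methyl group on one side and C4 on the other. C4 is a stereocentre as drawn, and its four partners are C1, a hydrogen, Si8 and a furan ring, joined through the ring carbon next to the ring oxygen. Si8 carries two methyl groups and a hydrogen.

And on the right? A silyl enol ether. Which bonds differ? Si8-O9 forms and Si8-C4 breaks. What happens between O9 and C4? C1-O9 drops to a single bond, and C4-C1 rises to a double bond. C4 now has three partners and is no stereocentre. How is the double bond drawn? You find the methyl group on C1 and the furan ring on C4 on opposite sides of it, which puts O9 on the same side as the furan ring.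

The energies are electronic, in the gas phase; a reaction energy is the difference between the reactant and the product, each at its lowest located minimum; both levels are run on one set of geometries, from B3LYP-D3(BJ)/def2-SVP. At B3LYP/def2-SVP this step's reaction energy is -14.0 kcal/mol; at B3LYP-D3(BJ)/def2-SVP it is -12.3 kcal/mol: the reaction energy shifts by +1.7 kcal/mol. In this class, with 203 steps counted, the same change of level shifts the reaction energy by +1.4 kcal/mol in the median, by +0.2 kcal/mol to +2.8 kcal/mol in eight of ten; this step is among those counted and lies inside that span. As to a further step of the class, the reaction energy at B3LYP-D3(BJ)/def2-SVP is estimated as the one at B3LYP/def2-SVP plus 1.4 kcal/mol, usually to within 1.4 kcal/mol (how far the span above reaches from its median); that margin is on the change of level alone. For this step the rule yields -14.0 kcal/mol plus 1.4 kcal/mol, that is -12.6 kcal/mol; at B3LYP-D3(BJ)/def2-SVP the calculation gives -12.3 kcal/mol; 0.3 kcal/mol apart, inside the margin.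

How often such an estimate holds was counted on some computed cases of the class; for further cases it may hold less often.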